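Before any number, the drawn structures: `C[CH:7](C)[C:4](O)(O)[C:8](=O)O>>C[C:7](C)=[C:4](O)O.O=[CH:8]O`. C4 carries two hydroxyl groups and stands between two neighbours: C8, the carbon of the carboxylic acid group, and C7, which bears two methyl groups and one hydrogen. That hydrogen is the one that changes place. On the right, C8 has left C4 and holds the hydrogen, while C7 and C4 remain as a doubly bonded pair with their methyl groups and hydroxyl groups still in place. Read as bonds, C7-H7 breaks, C8-H7 forms and C4-C8 breaks, and C4-C7 rises to a double bond. At the saddle point the reacting atoms form a ring of four atoms.

What has to be known before anyone quotes a barrier for this step? A barrier is always a barrier at some level, and a bare number hides that. Here the saddle point and the minima on both sides were optimised at B3LYP-D3(BJ)/def2-SVP, and each other level is a single point on those geometries. How far does the number differ from level to level? How high is it at each? Energies are given in electronic energy at B3LYP-D3(BJ)/def2-SVP in the gas phase, unless something else is named, and a barrier is counted from the minimum at the reactant end of the path.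

Take the differences ahead of the heights, beginning with the level that keeps the basis set in its name. Set against B3LYP-D3(BJ)/def2-SVP, B3LYP/def2-SVP//B3LYP-D3(BJ)/def2-SVP moves the barrier, counted from the minimum at the reactant end of the path, by 0.4 kcal/mol, which counts as about the same, both in electronic energy in the gas phase. And with another functional and another basis set in the name? Set against B3LYP-D3(BJ)/def2-SVP, M06-2X/def2-TZVP//B3LYP-D3(BJ)/def2-SVP raises the barrier, counted from the minimum at the reactant end of the path, by 3.7 kcal/mol, both in electronic energy in the gas phase. How high, then, does the saddle point stand? The barrier in electronic energy above the minimum at the reactant end of the path in the gas phase, always with the saddle point and the minima on both sides as optimised at B3LYP-D3(BJ)/def2-SVP, comes to 82.5 kcal/mol at B3LYP-D3(BJ)/def2-SVP, 82.9 kcal/mol at B3LYP/def2-SVP and 86.2 kcal/mol at M06-2X/def2-TZVP.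

One question remains: what separates the two ends of the path? The calculation finds a reaction energy in electronic energy between the minima at the two ends of the path at B3LYP-D3(BJ)/def2-SVP in the gas phase that comes to 9.4 kcal/mol. Next comes a reaction energy in electronic energy between the minima at the two ends of the path at B3LYP/def2-SVP//B3LYP-D3(BJ)/def2-SVP in the gas phase that comes to 6.7 kcal/mol. The last of the three is a reaction energy in electronic energy between the minima at the two ends of the path at M06-2X/def2-TZVP//B3LYP-D3(BJ)/def2-SVP in the gas phase that comes to 14.4 kcal/mol.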